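The nitrone `CC/[CH:7]=[N+:9](/C)[O-:8]` has an ethyl group and a hydrogen on its carbon end, C7, and a methyl group on its nitrogen, N9, which is drawn with a positive charge. The oxygen, O8, is bonded to N9 alone and carries the negative charge. The partner is the alkyne `FC(F)(F)[C:1]#[C:4]C(F)(F)F`, a small symmetrical molecule: the two carbons of the triple bond, C1 and C4, each bear one trifluoromethyl group and nothing else. Of the atoms that pick up a new bond, C7, O8, C1 and C4, only C7 has a hydrogen on it. Looking at this pair as a synthetic chemist, I see a molecule with two open ends, carbon and oxygen, and a triple bond to put them on. The carbon end of the nitrone bonds to one alkyne carbon, so C7-C1 forms, and the oxygen end bonds to the other, so O8-C4 forms. The C7-N9 double bond drops to a single bond, and C1-C4 goes from a triple bond to a double bond. The product `CC[C@@H:7]1[N:9](C)[O:8][C:4](C(F)(F)F)=[C:1]1C(F)(F)F` is a ring of five atoms with no formal charges left on it; C7 is now a stereocentre, and O8 is bonded to both N9 and C4. Of this reaction's class 57 reactions are computed by us and summarised on a card (the numbers of one class's reactions, counted together); each is, as drawn, a 1,3-dipolar cycloaddition of a nitrone to an alkyne; without exception they pair a nitrone with a disubstituted alkyne. All energies here are electronic, at ωB97M-V/def2-TZVP//B3LYP-D3(BJ)/def2-SVP in the gas phase, and a barrier is measured from the separated molecules. On the card the middle eight tenths of the barriers run from 6.5 kcal/mol to 14.5 kcal/mol, around a median of 12.0 kcal/mol. Tried on its own members, each left out in turn, the median of the others misses the calculated barrier by 2.3 kcal/mol on the mean; 61% of these estimates lie within two kcal/mol. This reaction's own estimate, made without it, is 12.0 kcal/mol. For this reaction the calculation gives a barrier of 2.0 kcal/mol. This reaction's barrier falls under the lower end of the span of eight of ten of the card's barriers. At 10.0 kcal/mol too high, the estimate's miss is larger than the card's mean error of 2.3 kcal/mol. At the saddle point, C7-C1: between 2.07 Å and 2.28 Å in eight of ten of the card's reactions, 2.20 Å by the card's estimate, 2.31 Å in the calculation; O8-C4: between 2.02 Å and 2.32 Å in eight of ten of the card's reactions, 2.12 Å by the card's estimate, 2.04 Å in the calculation.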